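In `CC([C:5](C)=[O:9])[CH2:8]N>>CC1[C:5](C)([OH:9])[CH:8]1N` the bonds to be made are C8-C5 and O9-H8, and the bond to be broken is C8-H8. Its class: steps of two public data sets, computed anew, in which bonds between the same elements form, break and change their order in the same pattern.

What is the reactant? `C[C:5](=[O:9])C(C)[CH2:8]N` is a neutral open-chain ketone with an amino group at the end of its chain. Its carbonyl carbon C5 carries the oxygen O9, a methyl group and a methine carbon that has no label. That methine carbon bears a methyl group, a hydrogen and C8.

What sits at C8? C8 is a methylene carbon. It carries the amino group and two hydrogens, and H8 is one of these two. O9 is bonded to C5 alone in the reactant, and it carries no hydrogen.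

Which changes link these atoms? C8-H8 breaks, and H8 ends on the carbonyl oxygen as O9-H8 forms. C5 and C8 are both bonded to the unlabelled methine carbon, so C8-C5 closes a ring. C5-O9 drops to a single bond. The amino group plays no part in the list of changing bonds, and neither does either methyl group.

What do the reacting atoms look like on the way? At the saddle point C5, O9, H8 and C8 form a ring of four atoms.

What is new in the product `CC1[CH:8](N)[C:5]1(C)[OH:9]`? It holds a ring of three carbons: C5, C8 and the unlabelled methine carbon. C5 now bears a hydroxyl group beside its methyl group, and C8 bears the amino group and one hydrogen. Neither structure carries a formal charge.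

The geometries come from B3LYP-D3(BJ)/def2-SVP; the barriers, electronic energies in the gas phase, count from the minimum at the reactant end of the path.

At B3LYP/def2-SVP this step's barrier is 88.4 kcal/mol, at B3LYP-D3(BJ)/def2-SVP 88.5 kcal/mol: a move by +0.1 kcal/mol.

Among the 95 steps of its class computed alike the median move is -0.5 kcal/mol; between -1.4 kcal/mol and 0.0 kcal/mol lie eight of ten: this step lies over the upper end of that span.

Between B3LYP/def2-SVP and B3LYP-D3(BJ)/def2-SVP the class's median move is small, -0.5 kcal/mol: on a next step of this class computed alike it is the allowance that counts: 0.9 kcal/mol around the barrier at B3LYP/def2-SVP with the median added, as in eight of ten or more of these steps.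

For this step too the sum came within the allowance: 87.9 kcal/mol, 0.6 kcal/mol from its barrier at B3LYP-D3(BJ)/def2-SVP; the allowance is the longer of the span's two sides, so a step beyond the span's nearer end can still lie within the allowance; without the median added the miss is 0.1 kcal/mol; this step is itself among the 95 steps counted.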